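What can be trusted without any calculation is the drawing, so that comes first: `CC(C)/[N:4]=[C:2](\C)[N-:3][N+:9]#[C:5]c1ccccc1Cl>>CC(C)[n:4]1[c:2](C)[n:3][n:9][c:5]1-c1ccccc1Cl`. On the left, N4 carries the isopropyl group and is double-bonded to C2, which carries the methyl group. C2 is also bonded to N3, which has a formal negative charge. N3 is bonded to N9, which has a formal positive charge and a triple bond to C5. C5 in turn carries a phenyl ring with a chlorine on the ring carbon next to the point of attachment. There is one molecule on each side of the arrow, so nothing enters and nothing leaves. As drawn, from left to right, this step is a ring closure of an N-imidoyl nitrile imine to a 4H-1,2,4-triazole.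

The drawing names one new bond: C5-N4 forms. In the product as drawn, with its double bonds placed, C2-N4 drops to a single bond, C5-N9 drops to a double bond and N3-C2 rises to a double bond. The product carries no formal charges, and its new ring has five members, three nitrogens and two carbons.

The drawing stops there. How high is the saddle point on the way to that ring? And what has to be known before "the barrier" means anything: which kind of energy, counted from which point, at which level of theory, in which medium? What follows is electronic energy at ωB97M-V/def2-TZVP on geometries from B3LYP-D3(BJ)/def2-SVP in the gas phase, with each barrier counted from the reactant at its lowest located minimum, wherever nothing else is named.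

On that footing, the ring closure has a barrier of 4.1 kcal/mol above the reactant at its lowest located minimum, in electronic energy at ωB97M-V/def2-TZVP//B3LYP-D3(BJ)/def2-SVP in the gas phase. How much of that number belongs to the molecule, and how much to the method? The test keeps the structures and changes the level of theory. The barrier in electronic energy above the reactant at its lowest located minimum in the gas phase, always with the saddle point and the minima on both sides as optimised at B3LYP-D3(BJ)/def2-SVP, comes to 5.0 kcal/mol at B3LYP-D3(BJ)/def2-SVP, 3.6 kcal/mol at B3LYP-D3(BJ)/6-31G(d), 6.7 kcal/mol at M06-2X/def2-TZVP, 5.0 kcal/mol at PBE0-D3(BJ)/def2-TZVP and 4.1 kcal/mol at ωB97M-V/def2-TZVP.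

By how much does each of these differ from the level that produced the geometries? A sceptic takes them one at a time. For the first comparison, from B3LYP-D3(BJ)/def2-SVP to B3LYP-D3(BJ)/6-31G(d)//B3LYP-D3(BJ)/def2-SVP the barrier, counted from the reactant at its lowest located minimum, falls by 1.4 kcal/mol; both barriers are in electronic energy in the gas phase. In the second, from B3LYP-D3(BJ)/def2-SVP to M06-2X/def2-TZVP//B3LYP-D3(BJ)/def2-SVP the barrier, counted from the reactant at its lowest located minimum, rises by 1.7 kcal/mol; both barriers are in electronic energy in the gas phase. In the third, from B3LYP-D3(BJ)/def2-SVP to PBE0-D3(BJ)/def2-TZVP//B3LYP-D3(BJ)/def2-SVP the barrier, counted from the reactant at its lowest located minimum, moves by 0.0 kcal/mol: the two values count as about the same; both barriers are in electronic energy in the gas phase.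

One question remains: where does the step lead, once the ring `Cc1nnc(-c2ccccc2Cl)n1C(C)C` has closed? The step has a reaction energy that comes to -52.2 kcal/mol between the minima at the two ends of the path, in electronic energy at B3LYP-D3(BJ)/def2-SVP in the gas phase. The step shows a reaction energy that comes to -61.4 kcal/mol between the minima at the two ends of the path, in electronic energy at ωB97M-V/def2-TZVP//B3LYP-D3(BJ)/def2-SVP in the gas phase.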